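`C/[C:6](=[C:1](\N)[C:2](=O)O)[NH2:4]`

I start with the bonds. C2-N4 forms. C2-C1 breaks. C6-N4 breaks. That is the whole list of bonds made and cut, and I write the step down to keep it in view: `C/[C:6](=[C:1](\N)[C:2](=O)O)[NH2:4]>>C[C:6]#[C:1]N.O=[C:2](O)[NH2:4]`.

Now I read the reactant, `C/[C:6](=[C:1](\N)[C:2](=O)O)[NH2:4]`. C6 and C1 share a double bond. C6 carries a methyl group and the amino nitrogen N4. C1 carries a second amino group and the carboxyl carbon C2. I note that N4 and C2 sit on neighbouring carbons of the alkene. N4 has to leave C6 and end up on C2, while C2 lets go of C1. I trace the atoms involved: C1, C2, N4, C6, and back to C1. At the saddle point the reacting atoms form a ring of four atoms.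

What is left behind? C6 and C1 each give up one substituent, and in the product `C[C:6]#[C:1]N` they are drawn with a triple bond. The other fragment is `O=[C:2](O)[NH2:4]`, where C2 holds N4, a hydroxyl group and a carbonyl oxygen. One molecule has become two.

The geometries come next. The saddle point and the minima on both sides of it were optimised at B3LYP-D3(BJ)/def2-SVP, and every other level is a single point on those structures.

My questions are plain. How high is the barrier at the geometry's own level? What does each of the other levels give for it? How many kcal/mol lie between them?

I need a convention before any energy: energies are given in electronic energy at B3LYP-D3(BJ)/def2-SVP in the gas phase, unless something else is named, and a barrier is counted from the minimum at the reactant end of the path.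

For this exchange across the four-atom ring, the barrier in electronic energy above the minimum at the reactant end of the path in the gas phase, always with the saddle point and the minima on both sides as optimised at B3LYP-D3(BJ)/def2-SVP, comes to 87.5 kcal/mol at B3LYP-D3(BJ)/def2-SVP, 87.2 kcal/mol at B3LYP/def2-SVP, 87.6 kcal/mol at M06-2X/def2-TZVP and 86.1 kcal/mol at ωB97M-V/def2-TZVP.

The reaction energies get their own look. The geometry's own level yields a 26.0 kcal/mol reaction energy in electronic energy between the minima at the two ends of the path at B3LYP-D3(BJ)/def2-SVP in the gas phase. Next I read a 22.4 kcal/mol reaction energy in electronic energy between the minima at the two ends of the path at B3LYP/def2-SVP//B3LYP-D3(BJ)/def2-SVP in the gas phase. Then comes a 23.1 kcal/mol reaction energy in electronic energy between the minima at the two ends of the path at M06-2X/def2-TZVP//B3LYP-D3(BJ)/def2-SVP in the gas phase. The list closes with a 25.0 kcal/mol reaction energy in electronic energy between the minima at the two ends of the path at ωB97M-V/def2-TZVP//B3LYP-D3(BJ)/def2-SVP in the gas phase.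

Now the shifts of the barrier, in the same order of levels. As for the dispersion term, at B3LYP-D3(BJ)/def2-SVP, in electronic energy, the D3(BJ) dispersion term moves the barrier, counted from the minimum at the reactant end of the path, by 0.3 kcal/mol, which counts as about the same. Turning to the second of the single-point levels, in electronic energy in the gas phase, the change from B3LYP-D3(BJ)/def2-SVP to M06-2X/def2-TZVP//B3LYP-D3(BJ)/def2-SVP moves the barrier, counted from the minimum at the reactant end of the path, by 0.2 kcal/mol, which counts as about the same. And for the final one, in electronic energy in the gas phase, the change from B3LYP-D3(BJ)/def2-SVP to ωB97M-V/def2-TZVP//B3LYP-D3(BJ)/def2-SVP lowers the barrier, counted from the minimum at the reactant end of the path, by 1.3 kcal/mol.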